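Which bonds change in `[BH3-:4][NH3+:3].Fc1c(F)c(F)c([C:7](C2CC2)=[O:9])c(F)c1F>>[BH2:4][NH2:3].Fc1c(F)c(F)c([C@H:7](C2CC2)[OH:9])c(F)c1F`, and how far does its barrier depend on the kind of calculation?

H3-O9 and H4-C7 have to be made, and H3-N3 and B4-H4 have to be broken. The step drawn here, read from left to right, is a transfer of two hydrogens from an amine borane to a carbonyl group.

The amine borane, `[BH3-:4][NH3+:3]`, is a small molecule with two heavy atoms: B4 and N3 are joined by a single bond, each bears three hydrogens, and as drawn B4 carries a formal negative charge and N3 a formal positive one. H4 is one of the three hydrogens on B4, and H3 is one of the three on N3. The other partner, `[O:9]=[C:7](c1c(F)c(F)c(F)c(F)c1F)C1CC1`, is a ketone. Its carbonyl carbon C7 is double-bonded to O9 and bears two rings. One is a three-membered cyclopropyl ring, bonded to C7 through one of its carbons. The other is a six-membered benzene ring with five fluorines: the ring carbon bonded to C7 is the one position that bears no fluorine, and the two ring carbons next to it each bear one.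

H4 passes from B4 to C7, and H3 passes from N3 to O9, both in the same step as drawn. The C7-O9 bond drops to a single bond. In the alcohol `[OH:9][C@H:7](c1c(F)c(F)c(F)c(F)c1F)C1CC1`, C7 now bears the former H4 as well as its two rings, with one configuration drawn at this new stereocentre, and O9 bears the former H3. The other product, `[BH2:4][NH2:3]`, has two hydrogens on B4 and two on N3, and its formal charges are gone.

Barriers from the complex of the two partners, in electronic energy, in the gas phase, on geometries optimised at B3LYP-D3(BJ)/def2-SVP. Counted from the separated molecules this step's barrier at B3LYP/def2-SVP is 7.4 kcal/mol: the two first bind to a complex 8.7 kcal/mol below them, and it is from that complex that the climb to the saddle point starts; so the barriers here count from it. Keep basis-set superposition in mind: with a double-zeta basis, partners that sit close use each other's basis functions, so the complex and the saddle point both come out a few kcal/mol too low relative to the separated molecules. -0.5 kcal/mol: by so much this step's barrier moves from B3LYP/def2-SVP, 16.1 kcal/mol, to B3LYP-D3(BJ)/def2-SVP, 15.6 kcal/mol. Its class, 155 steps computed alike, has a median of -1.3 kcal/mol for that change, with eight of ten from -2.3 kcal/mol to -0.7 kcal/mol: this step lies over the upper end of that span. For a next step of this class computed alike: add the class's median to the barrier at B3LYP/def2-SVP and allow for 1.0 kcal/mol: in eight of ten or more of these steps the sum lay that near the barrier at B3LYP-D3(BJ)/def2-SVP. On this step itself 16.1 kcal/mol with the median added gives 14.8 kcal/mol, 0.8 kcal/mol from the 15.6 kcal/mol at B3LYP-D3(BJ)/def2-SVP: within that allowance; the allowance is the longer of the span's two sides, so a step beyond the span's nearer end can still lie within the allowance; taken as it is, the barrier at B3LYP/def2-SVP misses that at B3LYP-D3(BJ)/def2-SVP by 0.5 kcal/mol; this step is one of the 155 steps counted.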